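`C[CH2:7][CH2:3][N:5]1C[CH2:1]1`

A propyl chain sits on the nitrogen N5 of a three-membered ring, an aziridine, and the ring carbon C1 stands right next to that nitrogen: `C[CH2:7][CH2:3][N:5]1C[CH2:1]1>>C1[N+:5]([CH2-:3])=[CH:1]1.C[CH3:7]`. The class of this step gathers steps that start from one molecule, drawn from two public data sets and recomputed at one level, in each of which, as here, a carbon-hydrogen bond forms, a carbon-carbon bond breaks, a carbon-hydrogen bond breaks and a carbon-nitrogen single bond becomes a double bond. The class takes in which changing bonds share an atom and leaves out all else in a structure; in size the members go up to 10 non-hydrogen atoms.

In the reactant `C[CH2:7][CH2:3][N:5]1C[CH2:1]1`, C3 is the chain methylene bonded to N5. C7 is the middle methylene of the chain, and it carries the methyl group at the chain's end. C1 is a ring methylene, and H1 is one of its two hydrogens. The third ring atom is a further methylene that bears no label. The hydrogen H1 changes carbons: C1-H1 breaks and C7-H1 forms, so this hydrogen passes from the ring to the chain. C7-C3 breaks as well, which cuts the chain between its two methylene groups. Two bonds break and one forms, and one molecule gives two. The first product is ethane, `C[CH3:7]`, in which C7 bears the methyl group and three hydrogens, the former H1 among them. The second product is `[CH2-:3][N+:5]1=[CH:1]C1`. In it, N5 bears a formal plus charge and a double bond to C1, C1 bears one hydrogen, and C3 is a methylene end on N5 with a formal minus charge.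

Both barriers count from the minimum at the reactant end of the path, at B3LYP-D3(BJ)/def2-SVP in the gas phase, with geometries and harmonic frequencies of that level; in this class one molecule passes through the saddle point. A barrier with zero-point energy is the electronic barrier plus the change in the energy that vibrations retain at absolute zero. This step has an electronic barrier of 87.8 kcal/mol; with zero-point energy it stands at 81.3 kcal/mol: a correction of -6.5 kcal/mol. Four in five of 69 counted steps of the class show a correction from -6.5 kcal/mol to -4.4 kcal/mol, median -5.8 kcal/mol; this step's correction lies at the lower end of that range. With 5.8 kcal/mol taken off, the electronic barrier met the barrier with zero-point energy within 1.4 kcal/mol in at least four of five counted steps; the same serves for a further step of the class. Checked on this step itself: 82.0 kcal/mol from the rule, 81.3 kcal/mol from the calculation, a distance of 0.7 kcal/mol, inside the margin.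

How often such an estimate holds was counted on some computed cases of the class; for further cases it may hold less often.

On the same geometries the more reliable ωB97M-V/def2-TZVP gives this step an electronic barrier of 96.7 kcal/mol.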